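`[CH2:8]=[NH+:5][CH2-:2].C[C:4]#[C:9]c1ccc(F)cc1`

The ring in which the bonds change has five atoms: C8, N5 and C2 from one partner, C4 and C9 from the other. The reaction as drawn is `[CH2:8]=[NH+:5][CH2-:2].C[C:4]#[C:9]c1ccc(F)cc1>>C[C:4]1=[C:9](c2ccc(F)cc2)[CH2:2][NH:5][CH2:8]1`. The step drawn here, read from left to right, is a 1,3-dipolar cycloaddition of an azomethine ylide to an alkyne.

Read the left side atom by atom. In `[CH2:8]=[NH+:5][CH2-:2]` the chain runs C8, N5, C2. C8 is a methylene end joined to N5 by a double bond, N5 carries a hydrogen and the positive charge, and C2 is another methylene end, which carries the negative charge. The species is neutral overall. In `C[C:4]#[C:9]c1ccc(F)cc1` the triple bond C4-C9 has a methyl group on C4 and a fluorophenyl ring on C9, with the fluorine para to C9.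

Now the right side. In `C[C:4]1=[C:9](c2ccc(F)cc2)[CH2:2][NH:5][CH2:8]1` C8 is bonded to C4 and C2 is bonded to C9, so the two ends of the chain are tied to the two carbons of the former triple bond. Two bonds form, C8-C4 and C2-C9. C8-N5 drops to a single bond. C4-C9 is a double bond in the drawn ring, with the methyl group still on C4 and the fluorophenyl ring still on C9. N5 stands in the ring as a neutral nitrogen bearing its hydrogen, and both formal charges are gone.

The drawing leaves open how high the climb is, where on the path the transition state stands, and how far the forming bonds have come there. For these matters the path itself is needed. What follows is electronic energy at B3LYP-D3(BJ)/def2-SVP in the gas phase, with each barrier counted from the complex of the two partners, wherever nothing else is named. Charges are IAO charges and bond orders are Wiberg bond orders in the IAO basis.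

Along the path, the atom pairs to watch are C8 with C4 and C2 with C9. 24% of the way along the stretch of the path in which the bonds change, the electronic energy at B3LYP-D3(BJ)/def2-SVP in the gas phase lies 4.7 kcal/mol above the complex of the two partners; C8-C4 measures 2.46 Å (bond order 0.20), C2-C9 measures 2.62 Å (0.14).

Where does the transition state lie? The transition state is reached at 27% of the stretch of the path in which the bonds change.

How high does it stand? The calculation finds a 4.8 kcal/mol barrier at B3LYP-D3(BJ)/def2-SVP in the gas phase, in electronic energy, above the complex of the two partners. Beside it stands a 6.1 kcal/mol barrier at ωB97M-V/def2-TZVP//B3LYP-D3(BJ)/def2-SVP in the gas phase, in electronic energy, above the complex of the two partners.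

How far have the two forming bonds come at the transition state? At the transition state the two forming bonds stand, on average, at 19% of their change in bond order; under 40% counts as early and over 60% as late, so it is early; the per cent of the stretch measures something else, the place on the way. The path runs in one stage.

Now look at C8 with C4 and C2 with C9 again. 99% of the way along the stretch of the path in which the bonds change, the electronic energy at B3LYP-D3(BJ)/def2-SVP in the gas phase lies 57.2 kcal/mol below the complex of the two partners; C8-C4 measures 1.56 Å (bond order 0.97), C2-C9 measures 1.64 Å (0.92). The point at 99% of that stretch is not the path's end: its energy stands 18.5 kcal/mol above the minimum at the product end of the path. The calculation gives a reaction energy of -75.7 kcal/mol at B3LYP-D3(BJ)/def2-SVP in the gas phase, in electronic energy, between the minima at the two ends of the path.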